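At the saddle point of `C[C:6]([O:1][C@@H:8](c1cc(F)cc(F)c1)[CH:4]=[CH2:7])=[NH:2]>>C[C:6](=[O:1])[NH:2][CH2:7]/[CH:4]=[CH:8]/c1cc(F)cc(F)c1` the reacting atoms form a ring of six atoms, O1, C6, N2, C7, C4 and C8, and its shape is a chair. What has to be known about the bonds can be read off the drawing. In the reactant, C6 carries a methyl group, a double bond to N2 and a single bond to O1. C8 carries O1, the difluorophenyl group and C4, and C4 is double-bonded to C7. In the product N2-C7 is a new bond and O1-C8 is lost. C6-O1 rises to a double bond, N2-C6 drops to a single bond, C8-C4 rises to a double bond and C4-C7 drops to a single bond. The step drawn here, read from left to right, is a [3,3]-sigmatropic rearrangement of an allylic imidate to an amide (the Overman type).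

The saddle point and the minima on both sides were optimised at B3LYP-D3(BJ)/def2-SVP, and every other level here is a single point on those geometries. A sceptic asks three things of this. How high is the barrier at the level of the geometries? What do the other levels give for these structures? How far does each of their barriers stand from that first one?

To begin with the convention: energies are given in electronic energy at B3LYP-D3(BJ)/def2-SVP in the gas phase and a barrier is counted from the reactant at its lowest located minimum, unless something else is named. The starting figure is a barrier that comes to 35.1 kcal/mol above the reactant at its lowest located minimum, in electronic energy at B3LYP-D3(BJ)/def2-SVP in the gas phase. With the basis set exchanged, the calculation arrives at a barrier that comes to 33.5 kcal/mol above the reactant at its lowest located minimum, in electronic energy at B3LYP-D3(BJ)/6-31G(d)//B3LYP-D3(BJ)/def2-SVP in the gas phase. A second functional brings a barrier that comes to 42.7 kcal/mol above the reactant at its lowest located minimum, in electronic energy at M06-2X/6-31G(d)//B3LYP-D3(BJ)/def2-SVP in the gas phase. Its other basis set brings a barrier that comes to 41.7 kcal/mol above the reactant at its lowest located minimum, in electronic energy at M06-2X/def2-TZVP//B3LYP-D3(BJ)/def2-SVP in the gas phase. A third functional comes out with a barrier that comes to 38.7 kcal/mol above the reactant at its lowest located minimum, in electronic energy at PBE0-D3(BJ)/def2-SVP//B3LYP-D3(BJ)/def2-SVP in the gas phase. Its other basis set comes out with a barrier that comes to 36.3 kcal/mol above the reactant at its lowest located minimum, in electronic energy at PBE0-D3(BJ)/def2-TZVP//B3LYP-D3(BJ)/def2-SVP in the gas phase.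

What separates the two ends of the step? The starting figure here is a reaction energy of -21.9 kcal/mol between the reactant and the product, each at its lowest located minimum, in electronic energy at B3LYP-D3(BJ)/def2-SVP in the gas phase. The exchanged basis set gives a reaction energy of -20.3 kcal/mol between the reactant and the product, each at its lowest located minimum, in electronic energy at B3LYP-D3(BJ)/6-31G(d)//B3LYP-D3(BJ)/def2-SVP in the gas phase. The second functional gives a reaction energy of -17.8 kcal/mol between the reactant and the product, each at its lowest located minimum, in electronic energy at M06-2X/6-31G(d)//B3LYP-D3(BJ)/def2-SVP in the gas phase, and its other basis set a reaction energy of -18.1 kcal/mol between the reactant and the product, each at its lowest located minimum, in electronic energy at M06-2X/def2-TZVP//B3LYP-D3(BJ)/def2-SVP in the gas phase. The third functional gives a reaction energy of -23.3 kcal/mol between the reactant and the product, each at its lowest located minimum, in electronic energy at PBE0-D3(BJ)/def2-SVP//B3LYP-D3(BJ)/def2-SVP in the gas phase, and its other basis set a reaction energy of -21.8 kcal/mol between the reactant and the product, each at its lowest located minimum, in electronic energy at PBE0-D3(BJ)/def2-TZVP//B3LYP-D3(BJ)/def2-SVP in the gas phase.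

That leaves the third question, taken in the same order. For the exchanged basis set, from B3LYP-D3(BJ)/def2-SVP to B3LYP-D3(BJ)/6-31G(d)//B3LYP-D3(BJ)/def2-SVP the barrier, counted from the reactant at its lowest located minimum, falls by 1.6 kcal/mol; both barriers are in electronic energy in the gas phase. For the second functional, from B3LYP-D3(BJ)/def2-SVP to M06-2X/6-31G(d)//B3LYP-D3(BJ)/def2-SVP the barrier, counted from the reactant at its lowest located minimum, rises by 7.6 kcal/mol; both barriers are in electronic energy in the gas phase. With its other basis set, from B3LYP-D3(BJ)/def2-SVP to M06-2X/def2-TZVP//B3LYP-D3(BJ)/def2-SVP the barrier, counted from the reactant at its lowest located minimum, rises by 6.6 kcal/mol; both barriers are in electronic energy in the gas phase. For the third functional, from B3LYP-D3(BJ)/def2-SVP to PBE0-D3(BJ)/def2-SVP//B3LYP-D3(BJ)/def2-SVP the barrier, counted from the reactant at its lowest located minimum, rises by 3.6 kcal/mol; both barriers are in electronic energy in the gas phase. With its other basis set, from B3LYP-D3(BJ)/def2-SVP to PBE0-D3(BJ)/def2-TZVP//B3LYP-D3(BJ)/def2-SVP the barrier, counted from the reactant at its lowest located minimum, rises by 1.2 kcal/mol; both barriers are in electronic energy in the gas phase.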